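The forecaster reasoned from the structures alone, and it thought of the ring that bears the two cyano groups. That drawing is worth setting out in full: `N#C[C:1]1=[C:2](C#N)[C@@:6]2(c3ccc(Br)cc3)[CH:7]=[CH:10][C@@H:4]1[CH2:8][CH2:11]2>>N#C[c:1]1[c:2](C#N)[c:6](-c2ccc(Br)cc2)[cH:7][cH:10][cH:4]1.[CH2:8]=[CH2:11]`. The step drawn here, read from left to right, is a retro-Diels-Alder loss of an alkene from a bicyclooctadiene to an arene. On the left stands a bicyclic skeleton with C4 and C6 as its bridgeheads. One bridge is the ethano unit of C8 and C11, a second runs through C1 and C2, each of which carries a cyano group, and the third runs through C7 and C10. C6 bears the bromophenyl group, and C4 bears a hydrogen. On the right, the six atoms C1, C2, C6, C7, C10 and C4 form a benzene ring, and C8 and C11 leave as ethylene. As drawn, C6-C11 and C4-C8 break, and C8-C11 rises to a double bond.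

The forecaster reasoned that gaining the benzene ring should be a large driving force. It expected the step to be strongly downhill overall. That gain should pull the barrier below the cost of breaking a saturated bicyclic system in the same way. The forecaster argued that the two cyano groups and the aryl group should further stabilise the delocalised system at the transition state. The forecaster guessed a figure for the barrier from these considerations.

The two bridgeheads would then have to be weighed against each other. The forecaster reasoned that the bromophenyl group could delocalise partial radical or polar character as its neighbouring bond to C11 loosened. It expected C4 to offer nothing of that kind with only a hydrogen. It expected C6-C11 to be stretched a little further than C4-C8. The forecaster argued that the strongly downhill character should bring the transition state on early, and that the bonds should not be extremely long. It guessed a length for each of the two bonds on that footing. The forecaster concluded that the transition state would be early even with the stretching that both bonds would need.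

The calculation can now be taken item by item. What follows is electronic energy at ωB97M-V/def2-TZVP on geometries from B3LYP-D3(BJ)/def2-SVP in the gas phase wherever nothing else is named, with each barrier counted from the reactant at its lowest located minimum. Does the medium matter for the climb? Going from the gas phase to the SMD (solvation model based on density) continuum model of acetonitrile at B3LYP-D3(BJ)/def2-SVP, in electronic energy, moves the barrier, counted from the reactant at its lowest located minimum, by 0.5 kcal/mol, which counts as about the same. Going from the gas phase to the SMD (solvation model based on density) continuum model of toluene at B3LYP-D3(BJ)/def2-SVP, in electronic energy, moves the barrier, counted from the reactant at its lowest located minimum, by 0.1 kcal/mol, which counts as about the same. The comparison across functionals and basis sets comes next. The barrier in electronic energy above the reactant at its lowest located minimum in the gas phase, always with the saddle point and the minima on both sides as optimised at B3LYP-D3(BJ)/def2-SVP, comes to 28.2 kcal/mol at B3LYP-D3(BJ)/def2-SVP, 27.8 kcal/mol at B3LYP-D3(BJ)/6-31G(d), 32.2 kcal/mol at PBE0-D3(BJ)/def2-TZVP, 37.4 kcal/mol at ωB97X-D/def2-SVP and 35.1 kcal/mol at ωB97M-V/def2-TZVP. The blind forecast of 36.0 kcal/mol for the barrier in electronic energy above the reactant at its lowest located minimum at ωB97M-V/def2-TZVP//B3LYP-D3(BJ)/def2-SVP in the gas phase lies 0.9 kcal/mol over the calculated value and counts as a hit.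

The geometry of the saddle point is the next matter. The optimised structure has a single imaginary frequency of 563i cm-1, and the path runs in one stage. Take the bond at the bridgehead that bears the aryl group: the path has C6-C11 at 1.58 Å at the reactant end of the path and C6-C11 at 2.19 Å at the transition state. The forecast of 2.30 Å for C6-C11 is 0.11 Å longer than the calculated value and counts as a hit. At the bridgehead that bears the hydrogen, the structures show C4-C8 at 1.57 Å at the reactant end of the path and C4-C8 at 2.02 Å at the transition state. The forecast of 2.20 Å for C4-C8 is 0.18 Å longer than the calculated value. Side by side, C4-C8 at the transition state, 2.02 Å, is shorter than C6-C11, 2.19 Å. The motion across the saddle point is shared between the two: C6-C11 makes up 33% of the stretching of the two breaking bonds in the imaginary mode, and C4-C8 makes up 67% of the stretching of the two breaking bonds in the imaginary mode.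

Lengths are one measure of these bonds, and electron counts are another. By bond order is meant the Wiberg bond order in the IAO basis, by charge the IAO charge, at B3LYP-D3(BJ)/def2-SVP. The two breaking bonds appear as C6-C11 with a bond order of 0.42 at the transition state and C4-C8 with a bond order of 0.51. The bridge itself has C8-C11 with a bond order of 1.41. Within the ring the saddle point has C2-C1 with a bond order of 1.48 and C10-C7 with a bond order of 1.68. The remaining question is how far the breaking bonds have travelled. C6-C11 has covered 55% of the way to its product bond order, and C4-C8 has covered 46% of the way to its product bond order. On average the two breaking bonds stand at 51% of their change in bond order. The blind forecast that the transition state would be early does not hold: the transition state is central.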